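`C[Se@@:1]([CH2:5][C:2](c1ncco1)=[CH2:8])=[O:6]>>C[Se:1][O:6][CH2:8][C:2](c1ncco1)=[CH2:5]`

`C[Se@@:1]([CH2:5][C:2](c1ccc(F)cc1)=[CH2:8])=[O:6]>>C[Se:1][O:6][CH2:8][C:2](c1ccc(F)cc1)=[CH2:5]`

One class holds both reactions shown: taken from left to right as drawn, either one is a [2,3]-sigmatropic rearrangement of an allylic sulfoxide or selenoxide (the Mislow-Evans type).

The single change between the two structures is the group on C2: an oxazol-2-yl group in the oxazol-2-yl member, a 4-fluorophenyl group in the 4-fluorophenyl member. On the left-hand side of each reaction stands a selenoxide: Se1 carries a methyl group and O6 and is bonded to the methylene carbon C5, C5 to C2, and C2 to the terminal methylene carbon C8. On the right-hand side stands an isomer of it, in which the methyl-bearing Se1 is linked through O6 to C8, and C5 is the terminal methylene carbon. In both reactions the right-hand side has the new bond C8-O6, and C5-Se1 is lost. C2-C5 rises to a double bond, C8-C2 drops to a single bond, and Se1-O6 drops to a single bond. On each side the varied group stands on C2, an atom whose bonds to C5 and C8 change, and next to both of these carbons, which carry the bonds that form and break. Its point of attachment is a ring carbon between the ring nitrogen and the ring oxygen in the oxazol-2-yl member; in the 4-fluorophenyl member it is the ring carbon para to fluorine.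

The reaction energies compared come from the single level B3LYP-D3(BJ)/def2-SVP, for the gas phase; both reaction energies are defined alike: the difference between the reactant and the product, each at its lowest located minimum, with the left-hand side subtracted; which member has the lower, that is the more negative, reaction energy is said only for differences above 1.0 kcal/mol; the structures of reactants and products were optimised once, at B3LYP-D3(BJ)/def2-SVP, and their harmonic frequencies come from that level too; in the free energies the temperature is 298.15 K and each molecule is an ideal gas at 1 atm.

The oxazol-2-yl member's reaction energy in electronic energy amounts to -16.6 kcal/mol, the 4-fluorophenyl member's to -18.9 kcal/mol; the two differ by 2.3 kcal/mol, with the 4-fluorophenyl member the lower.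

Taken in free energy, the reaction energy is -15.3 kcal/mol in the oxazol-2-yl member's case and -17.5 kcal/mol in the 4-fluorophenyl member's: a difference of 2.2 kcal/mol, and the 4-fluorophenyl member lies lower.

Run the 4-fluorophenyl member's reaction forwards and the oxazol-2-yl member's backwards, on paper: the energy of that exchange is the 4-fluorophenyl member's reaction energy less the oxazol-2-yl member's.

The step from electronic energy to free energy changes the reaction energy of the oxazol-2-yl member by +1.3 kcal/mol and that of the 4-fluorophenyl member by +1.4 kcal/mol; the difference between the two changes by 0.1 kcal/mol, from -2.3 kcal/mol to -2.2 kcal/mol.

For 66 counted pairs from 59 reactions of the class, a pair's difference changes by a median of 0.5 kcal/mol, against 0.5 kcal/mol for a reaction energy alone, both as sizes; in eight pairs out of ten the change is 0.9 kcal/mol or less; for the 39 pairs that can be ranked in electronic energy, the ranking in free energy is the same in 33, reversed in none and too close to call in 6; the pairs counted for the class include this pair.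

Looking ahead to the next pair of this class, the difference in electronic energy serves as the estimate in free energy, to within 0.9 kcal/mol eight times out of ten; the lower member stays the lower in 33 of 39 pairs that can be ranked; single reaction energies are shifted no more than differences in this class: 0.5 kcal/mol against 0.5 kcal/mol in the median; the counts compare one setting with the other and give no verdict on the harmonic treatment.

In this pair the difference changes by 0.1 kcal/mol, within the rule's 0.9 kcal/mol; the 4-fluorophenyl member stays the lower member, in electronic energy and in free energy.

How often such an estimate holds was counted on some computed cases of the class; for further cases it may hold less often.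

On the same geometries the more reliable ωB97M-V/def2-TZVP gives electronic reaction energies of -12.0 kcal/mol for the oxazol-2-yl member and -14.8 kcal/mol for the 4-fluorophenyl member.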